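Start at the reactant end of the path, before any bond has started to change. The reaction as drawn is `CO[C:4]1=[CH:5][C@H:7]2[O:3][C:2](=O)[C@@H:11]1[C:8](C)=[C:6]2Br>>CO[c:4]1[cH:5][cH:7][c:6](Br)[c:8](C)[cH:11]1.O=[C:2]=[O:3]`. The step drawn here, read from left to right, is a retro-Diels-Alder loss of carbon dioxide from the bicyclic adduct of a 2-pyrone and an alkyne.

Take the reactant apart by eye. `CO[C:4]1=[CH:5][C@H:7]2[O:3][C:2](=O)[C@@H:11]1[C:8](C)=[C:6]2Br` is a cage with two bridgehead carbons, C7 and C11, each carrying one hydrogen. Three bridges of two atoms run between them. One bridge is C5 and C4, joined by a double bond. A second is C6 and C8, also joined by a double bond. The third is O3 and C2, the ring ester link, with O3 on C7 and C2 on C11, and C2 carries its carbonyl oxygen. Any two bridges make a six-membered ring with the bridgeheads, and the ring of carbon atoms alone runs C4, C5, C7, C6, C8, C11.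

Now the groups at the reacting atoms. C11 has C4 and C8 as neighbours in the cage. C4 carries the methoxy group and C8 carries the methyl group. C7 has C5 and C6 as neighbours. C5 carries a plain hydrogen and C6 carries the bromine atom. The two bridgeheads therefore have different surroundings as drawn.

Two bonds break in this step, C11-C2 and C7-O3. The drawing shows no bond forming. With both cut, the bridge of O3 and C2 leaves the cage as `O=[C:2]=[O:3]`, and O3-C2 rises to a double bond in that molecule. C7 and C11 each go from four neighbours to three. The six carbons that stay make up the benzene ring of `CO[c:4]1[cH:5][cH:7][c:6](Br)[c:8](C)[cH:11]1`. C11-C4, C11-C8, C5-C7 and C7-C6 are drawn single in the reactant, and each gains double-bond character in that ring. C4-C5 and C8-C6 are drawn double in the reactant and stand as bonds of the same ring in the product. No hydrogen moves, and every group stays on its carbon: the methoxy group on C4, the methyl group on C8, the bromine atom on C6. In the product C4 and C6 stand para to each other, with C8 ortho to C6 and meta to C4.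

At B3LYP-D3(BJ)/def2-SVP in the gas phase: electronic energies, counted from the minimum at the reactant end of the path; a bond's progress is the share made of its change in Wiberg bond order between the path's two ends. 13.8 kcal/mol up to the saddle point, -48.7 kcal/mol from end to end of the path. The saddle point has C11-C2 at 1.71 Å (bond order 0.70) and C7-O3 at 1.96 Å (bond order 0.42). The 372 steps of its class, computed alike, have a median of 39% for how far the two breaking bonds have come at the saddle point, and eight of ten lie between 36% and 41%; here it is 38% on the mean: this step lies inside that span. Of these steps the half with a reaction energy of -53.4 kcal/mol or under has its saddle points at a median of 39%, the other half at 39%: within a point of each other: in this class the two halves do not part; this step is of the less downhill half. The 167 classes computed alike, cut in three by their median reaction energies: in the most downhill third (-107.9 kcal/mol to -35.0 kcal/mol) the classes' saddle points lie at a median of 26%, in the middle third at 39%, in the third at the uphill end (-7.8 kcal/mol to +38.4 kcal/mol) at 51%; this step's class, at -53.4 kcal/mol, is of the first third; for related steps textbooks know this direction, the more downhill the earlier the saddle point, as the Hammond postulate. In 0 of every 100 steps of this step's class the bond that stands in C11-C2's place is further along at the saddle point than the one in C7-O3's, in 83 the other way round; in 17 the two are level or no call can be made; in this step C7-O3 is the further along. A next step of this step's class has 3 points to allow for around the class's median: eight of ten or more of its steps keep within that.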